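The forecaster could see the two drawn structures, the list of bonds that change, the level and the medium; no energy, no distance and no bond order from the calculation was at hand. The reactant `[H]/[N:8]=[C:7](\C)[CH2:6][C:3]#C` carries an ethynyl group on the methylene carbon C6, which is bonded to the imine carbon C7; C7 also bears a methyl group and is doubly bonded to N8, and N8 bears one hydrogen. In the product `C#[C:3][NH:8][C:7](C)=[CH2:6]` the ethynyl carbon C3 sits on N8, C6 is a terminal methylene carbon, and N8 keeps its hydrogen. Read off the drawings, C6-C3 breaks and N8-C3 forms. C6-C7 rises to a double bond, and C7-N8 drops to a single bond. The alkynyl carbon therefore moves from one end of the three-atom chain C6, C7, N8 to the other, and the reacting atoms C3, C6, C7 and N8 make up a ring of four atoms at the transition state.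

From these structures the forecaster reasoned that C3 would have to bridge C6 and N8 at once in a single transition state. The forecaster argued that the pi system of the alkynyl group could interact with both termini. It reasoned that the two partial bonds of such a four-membered array would be long and weak. The forecaster thought that neither terminus would offer a strong donor or acceptor to ease the shift, and it reasoned that the methyl group on C7 would help the developing double bond only mildly. On that reasoning a high barrier was expected. The forecaster judged that the symmetric bridging character of the shift would keep the transition state central. Both partial bonds were expected to be stretched, and the forecaster pictured the breaking one as slightly longer than the forming one.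

The geometry of the saddle point comes before any energy. For the bond that forms, the optimised structure has an N8-C3 distance of 1.41 Å at the transition state, to be set beside an N8-C3 distance of 1.34 Å at the product end of the path. The blind forecast of 2.00 Å for N8-C3 at the transition state was 0.59 Å too long. The bond that breaks starts from a C6-C3 distance of 1.46 Å at the reactant end of the path, and the saddle point shows a C6-C3 distance of 1.89 Å at the transition state. On this second distance, the forecast of 2.10 Å for C6-C3 was 0.21 Å too long.

How high is the saddle point above the imine? For the energies a convention is needed: what follows is electronic energy at M06-2X/def2-TZVP on geometries from B3LYP-D3(BJ)/def2-SVP in the gas phase wherever nothing else is named, with each barrier counted from the minimum at the reactant end of the path. The calculation finds a 75.4 kcal/mol barrier in electronic energy above the minimum at the reactant end of the path at M06-2X/def2-TZVP//B3LYP-D3(BJ)/def2-SVP in the gas phase. As to that height, the blind forecast of 50.0 kcal/mol for the barrier in electronic energy above the minimum at the reactant end of the path at M06-2X/def2-TZVP//B3LYP-D3(BJ)/def2-SVP in the gas phase was 25.4 kcal/mol too low. Across the whole step the computed balance is a reaction energy of 5.2 kcal/mol in electronic energy between the minima at the two ends of the path at M06-2X/def2-TZVP//B3LYP-D3(BJ)/def2-SVP in the gas phase.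

What remains is how far each bond has come at the saddle point. Two terms are fixed beforehand: by bond order is meant the Wiberg bond order in the IAO basis, by charge the IAO charge, at B3LYP-D3(BJ)/def2-SVP. The four-atom ring contains N8-C3 with a bond order of 1.03 at the transition state and C6-C3 with a bond order of 0.56. The two bonds of the chain that only change their order appear as C6-C7 with a bond order of 1.26 and C7-N8 with a bond order of 1.39. Counted as progress, N8-C3 has made 87% of its change in bond order, whereas C6-C3 has made 48% of its change in bond order. At the transition state, N8-C3 is further along than C6-C3, and along the path N8-C3 changes before C6-C3. The measure of how evenly the bonds change is a synchronicity of 0.71 at the transition state. Regarding the course of the path, the path runs in two stages through a single transition state, with no minimum between them. The charges follow the same atoms: nitrogen goes from a charge of -0.42 e on N8 at the reactant end of the path to a charge of -0.20 e on N8 at the transition state. The methylene carbon goes from a charge of -0.27 e on C6 at the reactant end of the path to a charge of -0.37 e on C6 at the transition state. For the pair of bonds that form and break, the two forming and breaking bonds have made 68% of their change in bond order on average. Concerning the place of the saddle point along the path, the blind forecast that the transition state would be central does not hold: this is a late transition state.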